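Notes to self. Read the drawing: `C[C:5](=O)[O:3]/[CH:4]=[C:9](/Oc1ccccc1)[C:6](C)=[O:2]>>C[C:5](=O)[O:2]/[C:6](C)=[C:9](/Oc1ccccc1)[CH:4]=[O:3]`. C5 is the carbonyl carbon of an acetyl group, and it sits on O3. O3 sits on C4, a carbon that carries one hydrogen and is double-bonded to C9. C9 carries a phenoxy group and is joined to C6. C6 carries a methyl group and the ketone oxygen O2. On the right of the arrow the acetyl group sits on O2, and C4 is an aldehyde carbon. As drawn, from left to right, this step is a 1,5-shift of an acyl group between the two oxygens of an enol ester of a 1,3-dicarbonyl compound.

Bond by bond, O2-C5 forms and O3-C5 breaks. C6-C9 rises to a double bond and C4-O3 rises to a double bond. O2-C6 drops to a single bond and C9-C4 drops to a single bond.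

From the structures alone, the forecaster reasoned that both termini were oxygens of one conjugated enol system. It concluded that the path would run in a single stage, with the two carbon-oxygen bonds changing together. The forecaster expected the overall energy change to be small, and it reasoned that the transition state should therefore sit near the middle of the path. The forecaster reasoned that the acetyl carbonyl would have to pyramidalize and would lose its conjugation with O3 before gaining conjugation with O2; it thought the barrier would come from that cost.

Now the path. The level is B3LYP-D3(BJ)/def2-SVP in the gas phase and the energies are given in electronic energy, unless something else is named; a barrier is counted from the minimum at the reactant end of the path. Bond orders are Wiberg bond orders in the IAO basis and charges are IAO charges. The atoms to watch are C5, O2 and O3: 3% into the stretch of the path in which the bonds change, the electronic energy at B3LYP-D3(BJ)/def2-SVP in the gas phase stands at 2.9 kcal/mol above the minimum at the reactant end of the path; O2-C5 is 2.33 Å long (bond order 0.06), O3-C5 is 1.41 Å long (0.91).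

Where does the transition state lie? The transition state lies at 50% of the stretch of the path in which the bonds change. The blind forecast that the transition state would be central holds: judged by how far the bond changes have come at the transition state, 50% on average (under 40% early, over 60% late), the transition state is central; the per cent of the stretch says where it lies on the way, which is another measure.

How high is the climb? It comes out as a 17.2 kcal/mol barrier in electronic energy above the minimum at the reactant end of the path at ωB97M-V/def2-TZVP//B3LYP-D3(BJ)/def2-SVP in the gas phase. The path itself carries a 14.5 kcal/mol barrier in electronic energy above the minimum at the reactant end of the path at B3LYP-D3(BJ)/def2-SVP in the gas phase. The blind forecast of 29.0 kcal/mol for the barrier in electronic energy above the minimum at the reactant end of the path at B3LYP-D3(BJ)/def2-SVP in the gas phase came out 14.5 kcal/mol too high.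

Next, the two carbon-oxygen bonds across the stretch. O2-C5 reaches half of its change at 52% of the stretch of the path in which the bonds change, and O3-C5 reaches half of its change at 48% of that stretch. The blind forecast that the two bonds would change together along the path is left without a verdict here. As for the shape of the path, the forecast that the path would run in one stage holds: along the path the bonds change in one stage.

Back to the same atoms, C5, O2 and O3: 74% into the stretch of the path in which the bonds change, the electronic energy at B3LYP-D3(BJ)/def2-SVP in the gas phase stands at 8.2 kcal/mol above the minimum at the reactant end of the path; O2-C5 is 1.49 Å long (bond order 0.80), O3-C5 is 2.08 Å long (0.16). At 74% of that stretch the path is not yet at its end: the energy there lies 8.4 kcal/mol above the minimum at the product end of the path. The calculation finds a -0.2 kcal/mol reaction energy in electronic energy between the minima at the two ends of the path at B3LYP-D3(BJ)/def2-SVP in the gas phase.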